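Start with the two molecules as drawn. In `C/[N+:6]([O-:3])=[CH:8]/c1ccc(F)cc1`, C8 carries one hydrogen and the fluorophenyl ring, N6 carries a methyl group and a formal positive charge, and O3 carries the formal negative charge. In `FC(F)(F)[C:4]#[CH:5]`, C4 holds the trifluoromethyl group and C5 is the end of the alkyne that bears the hydrogen. The product `C[N:6]1[O:3][CH:5]=[C:4](C(F)(F)F)[C@@H:8]1c1ccc(F)cc1` is a five-membered ring.

Reading from one side to the other, C8-C4 forms and O3-C5 forms. C8-N6 drops to a single bond, and the triple bond of the alkyne ends up as the double bond of the product. The carbon with the trifluoromethyl group thus ends up next to the carbon with the aryl ring, and the oxygen ends up on the unsubstituted carbon. At the saddle point the reacting atoms form a ring of five atoms.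

The geometries of the saddle point and of the minima on both sides were found at B3LYP-D3(BJ)/def2-SVP in the gas phase; the other levels are single points on those geometries. What matters to me as a reader of such papers is how high the barrier is, and what happens to that figure when the level is changed.

One convention before any energy: barriers are counted from the separated molecules; unless something else is named they are given in electronic energy, in the gas phase, at B3LYP-D3(BJ)/def2-SVP.

The shifts come before the barriers themselves. Keeping the name of the method and changing the basis set, set against B3LYP-D3(BJ)/def2-SVP, B3LYP-D3(BJ)/def2-TZVP//B3LYP-D3(BJ)/def2-SVP raises the barrier, counted from the separated molecules, by 5.7 kcal/mol, both in electronic energy in the gas phase. With the other method, set against B3LYP-D3(BJ)/def2-SVP, PBE0-D3(BJ)/def2-TZVP//B3LYP-D3(BJ)/def2-SVP raises the barrier, counted from the separated molecules, by 3.9 kcal/mol, both in electronic energy in the gas phase.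

Now the barriers, in the same order of levels: on the geometries optimised at B3LYP-D3(BJ)/def2-SVP, the saddle point's and those of the minima on both sides, the barrier in electronic energy above the separated molecules in the gas phase comes to 4.7 kcal/mol at B3LYP-D3(BJ)/def2-SVP, 10.4 kcal/mol at B3LYP-D3(BJ)/def2-TZVP and 8.6 kcal/mol at PBE0-D3(BJ)/def2-TZVP.

What about the energy of the whole step? For the geometry's own level the calculation finds a reaction energy of -52.8 kcal/mol in electronic energy between the separate, relaxed molecules of the two sides at B3LYP-D3(BJ)/def2-SVP in the gas phase. Next stands a reaction energy of -44.4 kcal/mol in electronic energy between the separate, relaxed molecules of the two sides at B3LYP-D3(BJ)/def2-TZVP//B3LYP-D3(BJ)/def2-SVP in the gas phase. The remaining level yields a reaction energy of -53.5 kcal/mol in electronic energy between the separate, relaxed molecules of the two sides at PBE0-D3(BJ)/def2-TZVP//B3LYP-D3(BJ)/def2-SVP in the gas phase.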